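`[Pd+:5](<-[P:3](C(C)C)(C(C)C)C(C)C)([c:1]1cc(N(c2c(C)ccc(c2)-c2cocc2)CC)ccc1C#N)<-[OH:6][B-:2](O)(O)[c:4]1sccc1>>[Pd:5](<-[OH:6][B:2](O)O)([c:1]1cc(ccc1C#N)N(CC)c1cc(-c2cocc2)ccc1C)(<-[P:3](C(C)C)(C(C)C)C(C)C)[c:4]1cccs1`

Pd5-C4 forms and C4-B2 breaks. A neural network potential named OrbMol v2 provided both energies and geometries. What sits on palladium? Pd5 holds the ring carbon C1, which belongs to the aryl group with the nitrile on it, along with the oxygen O6 and the phosphorus P3; P3 belongs to triisopropylphosphine. And what sits on boron? B2 carries O6, the hydroxyl groups and the thienyl carbon C4, and you can trace a ring through Pd5, O6, B2 and C4 once you add one contact: the drawing leaves it out, but C4 bridges B2 and Pd5 from the start. What happens here is the transmetalation of an aryl boronate to palladium.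

The forecaster read Pd5 as a cationic, electron-poor centre, held by the phosphine and the cyanoaryl carbon C1, with O6 on a long, labile bond opposite the aryl group and C4 weakly occupying the site opposite P3. Boron in its tetrahedral, negatively charged form seemed to hold C4 by a long, polarised bond, and the electron-rich thiophene ring looked ready to hand its ipso carbon to the positive metal. With Pd5, O6, B2 and C4 already assembled, the forecaster saw little reorganisation ahead, only boron shifting away from C4 as it flattened towards neutral boric acid, and on that ground predicted a modest barrier. The forecaster also judged the step clearly downhill, as the charge separation collapsed and a strong metal–carbon bond replaced a weak boron–carbon bond. The gain seemed limited, however, by thienyl landing opposite the phosphine, both being strong donors, and by boric acid being a poor ligand opposite the aryl group. For the saddle point the forecaster pictured a fairly early to central position, with C4 near bridging, the palladium–carbon distance only moderately above its final value, and the boron–carbon bond somewhat stretched beyond its starting length.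

Now you can set that forecast beside the calculation. The potential imitates ωB97M-V/def2-TZVPD. What does it say about the energy? The zero is the first minimum, with gas-phase electronic energy. The step crosses a 6.1 kcal/mol barrier. The path started from one starting conformer. On the barrier the forecaster gave 9.0 kcal/mol, which is 2.9 kcal/mol too high.

And where does the path end? Counted from the start, the final form is 7.0 kcal/mol lower, and the final form faces a barrier of 13.1 kcal/mol for the way back. The guess of -16.0 kcal/mol for the end minus the start lay 9.0 kcal/mol too low.

Turn now to the geometry. At the saddle point the four atoms on Pd5 pair off, C4 across from P3 and O6 across from C1. Which distances carry the event? Pd5-C4 passes from 2.32 Å through 2.14 Å at the saddle to 2.04 Å. The guess of 2.22 Å for the forming bond at the transition state turned out 0.08 Å too long. Before the step C4-B2 is 1.66 Å, at the transition state 2.01 Å. The guess of 1.95 Å for the breaking bond at the transition state ended up 0.06 Å too short.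

What do the other atoms do meanwhile? At the saddle point B2-O6 stands at 1.49 Å; it is 1.58 Å before the step and 1.41 Å after the step. Pd5-P3 runs from 2.27 Å before the step to 2.30 Å at the transition state and to 2.37 Å after the step. Pd5-O6 moves from 2.11 Å before the step to 2.15 Å at the saddle point. The angle C1-Pd5-O6 passes from 168° before the step to 167° at the saddle point and to 167° after the step. The angle C1-Pd5-C4 reads 92° in the transition structure, against 103° before the step and 84° after the step. Keep the frame of all this in mind as you read these numbers. This is one step of the cycle, from a complex taken as formed.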